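Two different groups sit on the alkene carbons of the reactant in `O=[S:3]1(=O)[CH2:1][C:4](c2cc(F)cc(F)c2)=[C:6](C(F)(F)F)[CH2:2]1>>O=[S:3]=O.Fc1cc(F)cc([C:4](=[CH2:1])[C:6](C(F)(F)F)=[CH2:2])c1`: C4 bears a phenyl ring with a fluorine atom at each meta position, and C6 bears a trifluoromethyl group. As drawn, from left to right, this step is a cheletropic loss of sulfur dioxide from a 3-sulfolene to a diene. The reactant `O=[S:3]1(=O)[CH2:1][C:4](c2cc(F)cc(F)c2)=[C:6](C(F)(F)F)[CH2:2]1` is a five-membered ring of one sulfur atom and four carbon atoms. S3 carries two oxygen atoms, doubly bonded as drawn, and is tied into the ring through two methylene carbons, C1 and C2. These methylene carbons flank the C4-C6 double bond: C1 is attached to C4, the aryl-bearing carbon, and C2 is attached to C6, the carbon with the trifluoromethyl group. C4 and C6 carry no hydrogen atom, and each methylene carbon carries two. The two halves of the ring therefore differ as drawn: C1-S3 lies on the aryl side and C2-S3 on the trifluoromethyl side. The five fluorine atoms stand on carbons outside the bonds that change. Two bonds break, C1-S3 and C2-S3, and S3 departs with its two oxygen atoms as sulfur dioxide, `O=S=O`. The remaining changes run along the chain of C1, C4, C6 and C2. C1-C4 rises to a double bond, C6-C2 rises to a double bond, and C4-C6 drops to a single bond. The product `[CH2:1]=[C:4]([C:6](=[CH2:2])C(F)(F)F)c1cc(F)cc(F)c1` is an open-chain diene with two terminal methylene groups, C1 and C2, and with the aryl group on C4 and the trifluoromethyl group on C6. Electronic energies in the gas phase, barriers from the reactant at its lowest located minimum; both levels on geometries from B3LYP-D3(BJ)/def2-SVP. From M06-2X/def2-TZVP to ωB97M-V/def2-TZVP this step's barrier goes from 32.0 kcal/mol to 33.9 kcal/mol: by +1.9 kcal/mol. The 477 steps of its class computed alike show +2.1 kcal/mol in the median for that change, eight of ten between +1.7 kcal/mol and +2.7 kcal/mol: this step lies inside that span. The barrier at M06-2X/def2-TZVP with the class's median added came within 0.6 kcal/mol of the barrier at ωB97M-V/def2-TZVP in eight of ten or more of these steps: allow for as much on a next step of the class. This step's own sum, 34.1 kcal/mol, misses its barrier at ωB97M-V/def2-TZVP by 0.2 kcal/mol: within the allowance.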